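In `C[C:6]1=[C:8](c2ccc(C#N)cc2)[O:1][C:4](=[O:5])[C:10]1=[O:2]>>C[C:6]([C:8](c1ccc(C#N)cc1)=[O:1])=[C:10]=[O:2].[C-:4]#[O+:5]` two bonds have to break, O1-C4 and C4-C10, and both of them end at C4. The step drawn here, read from left to right, is a loss of carbon monoxide from a furan-2,3-dione to an alpha-oxoketene. The reactant `C[C:6]1=[C:8](c2ccc(C#N)cc2)[O:1][C:4](=[O:5])[C:10]1=[O:2]` is one molecule built on a five-membered ring that holds one oxygen atom and four carbon atoms. In that ring C4 is a carbonyl carbon with O5 as its oxygen, and it is held in the ring by exactly the two bonds that break. C10 is another carbonyl carbon, with O2 as its oxygen, and C6 and C8 are joined by the carbon-carbon double bond of the ring. C6 bears a methyl group, and C8 bears a para-cyanophenyl group. The product side holds two molecules. One is carbon monoxide, `[C-:4]#[O+:5]`, made up of C4 and O5 alone: C4-O5 rises to a triple bond, with a formal negative charge on C4 and a formal positive charge on O5. The other is the open-chain molecule `C[C:6](=[C:10]=[O:2])[C:8](=[O:1])c1ccc(C#N)cc1`. No pair of atoms is newly bonded on the product side. With O1-C4 broken, O1-C8 rises to a double bond, the ketone carbonyl that carries the para-cyanophenyl group. With C4-C10 broken, C10-C6 rises to a double bond, and C10 becomes the carbon of the ketene unit that bears O2. C6-C8 drops to a single bond, and this bond joins the ketene unit to the ketone carbonyl. In this class one molecule becomes two; each reaction energy is the difference between the separate, relaxed molecules of the two sides: what the product side has, less what the reactant side has; the geometries, the harmonic frequencies and the energies all come from one level, B3LYP-D3(BJ)/def2-SVP in the gas phase. This step has an electronic reaction energy of 24.4 kcal/mol; with zero-point energy it stands at 20.1 kcal/mol: a correction of -4.3 kcal/mol. The correction is a change in zero-point energy, the energy that every vibration keeps even at absolute zero: one molecule ends as two, so some vibrations have turned into free motion, and the product side holds less zero-point energy. Taking every class together, over 8,144 computed steps in which one molecule becomes two, none larger than 24 non-hydrogen atoms, -3.8 kcal/mol is the median correction, and from -5.0 kcal/mol to -2.4 kcal/mol lie four in five; where no class is known, take 3.8 kcal/mol off the electronic reaction energy and keep a margin of 1.4 kcal/mol. In this one class 350 steps are counted: median correction -4.3 kcal/mol, four fifths of them between -4.5 kcal/mol and -3.9 kcal/mol; this step's own correction lies inside that range. The class's rule gives a further step's reaction energy with zero-point energy as its electronic reaction energy less 4.3 kcal/mol, give or take 0.4 kcal/mol, that range's farthest reach from its median; it is the correction's spread that the margin measures: how accurate the reaction energy is at this level is another matter. For this step the coarser estimate is 20.6 kcal/mol, the computed value 20.1 kcal/mol: 0.5 kcal/mol away, inside the coarser rule's margin of 1.4 kcal/mol. The class's rule on this step: 24.4 kcal/mol less 4.3 kcal/mol gives 20.1 kcal/mol, which is the computed value to the tenth; on this step the class's rule is the closer of the two. For steps of this kind the more reliable ωB97M-V/def2-TZVP puts the electronic reaction energy about 8 kcal/mol lower than B3LYP-D3(BJ)/def2-SVP does, which would make it about +16 kcal/mol for this step.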